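Which bonds do I have to make in `[N-:2]=[N+:9]=[O:7].CC(C)(C)O[C:6](C)=[CH2:8]>>CC(C)(C)O[C@:6]1(C)[O:7][N:9]=[N:2][CH2:8]1`? O7-C6 and N2-C8. Those two bonds form. I read the ends they join. C6 carries the methyl group and the tert-butoxy oxygen. C8 is the methylene end of the alkene. O7 is the terminal oxygen of the triatomic partner, N2 is its terminal nitrogen, and N9 is the central atom. Now the drawn product. C6-C8 drops to a single bond. O7-N9 drops to a single bond. No atom leaves either molecule. C6, O7, N9, N2 and C8 make up a five-membered ring in the product.

As drawn, from left to right, this step is a 1,3-dipolar cycloaddition of nitrous oxide to an alkene.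

I pin down the structures next. The saddle point and the minima on both sides were optimised at B3LYP-D3(BJ)/def2-SVP. At the saddle point the reacting atoms form a ring of five atoms. Two questions are open. How high is that saddle point? And what number stands there at each other level?

Unless something else is named, barriers are counted from the separated molecules and given in electronic energy, in the gas phase, at B3LYP-D3(BJ)/def2-SVP.

I begin at the geometry's own level. The calculation finds a barrier that comes to 20.7 kcal/mol above the separated molecules, in electronic energy at B3LYP-D3(BJ)/def2-SVP in the gas phase. For the whole step I note a -10.0 kcal/mol reaction energy between the separate, relaxed molecules of the two sides, in electronic energy at B3LYP-D3(BJ)/def2-SVP in the gas phase.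

Now I keep those structures and change the level, one single point at a time. At each stop I ask three things: what barrier, what reaction energy, what shift?

I take B3LYP/6-31G(d) now. This single point delivers a barrier that comes to 24.0 kcal/mol above the separated molecules, in electronic energy at B3LYP/6-31G(d)//B3LYP-D3(BJ)/def2-SVP in the gas phase. The step carries a -9.9 kcal/mol reaction energy between the separate, relaxed molecules of the two sides, in electronic energy at B3LYP/6-31G(d)//B3LYP-D3(BJ)/def2-SVP in the gas phase. Which way does the shift run? In electronic energy in the gas phase, the change from B3LYP-D3(BJ)/def2-SVP to B3LYP/6-31G(d)//B3LYP-D3(BJ)/def2-SVP raises the barrier, counted from the separated molecules, by 3.3 kcal/mol.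

Next in line is B3LYP-D3(BJ)/6-31G(d). Its single point brings a barrier that comes to 18.2 kcal/mol above the separated molecules, in electronic energy at B3LYP-D3(BJ)/6-31G(d)//B3LYP-D3(BJ)/def2-SVP in the gas phase. For the step I write down a -14.8 kcal/mol reaction energy between the separate, relaxed molecules of the two sides, in electronic energy at B3LYP-D3(BJ)/6-31G(d)//B3LYP-D3(BJ)/def2-SVP in the gas phase. And the shift here? In electronic energy in the gas phase, the change from B3LYP-D3(BJ)/def2-SVP to B3LYP-D3(BJ)/6-31G(d)//B3LYP-D3(BJ)/def2-SVP lowers the barrier, counted from the separated molecules, by 2.5 kcal/mol.

One stop remains: PBE0-D3(BJ)/def2-TZVP. The single point there yields a barrier that comes to 24.7 kcal/mol above the separated molecules, in electronic energy at PBE0-D3(BJ)/def2-TZVP//B3LYP-D3(BJ)/def2-SVP in the gas phase. The step comes with a -11.6 kcal/mol reaction energy between the separate, relaxed molecules of the two sides, in electronic energy at PBE0-D3(BJ)/def2-TZVP//B3LYP-D3(BJ)/def2-SVP in the gas phase. What is the shift this time? In electronic energy in the gas phase, the change from B3LYP-D3(BJ)/def2-SVP to PBE0-D3(BJ)/def2-TZVP//B3LYP-D3(BJ)/def2-SVP raises the barrier, counted from the separated molecules, by 4.0 kcal/mol.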